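`C[C:1]([O:7][C@@H:8](c1ccccc1F)[CH:4]=[CH2:9])=[NH:3]`

Exam question: what does "the barrier" of this step come to, when one saddle point can be quoted as several numbers? The ring in which the bonds change has six atoms, N3, C1, O7, C8, C4 and C9, in the reaction `C[C:1]([O:7][C@@H:8](c1ccccc1F)[CH:4]=[CH2:9])=[NH:3]>>C[C:1](=[O:7])[NH:3][CH2:9]/[CH:4]=[CH:8]\c1ccccc1F`. On the left, C1 carries the methyl group, is doubly bonded to N3 and singly bonded to O7. O7 is joined to C8, the carbon that bears the fluorophenyl group, and C8 is joined to C4, which is doubly bonded to the methylene end C9. The new bond N3-C9 forms and O7-C8 breaks. C1-O7 rises to a double bond, C8-C4 rises to a double bond, N3-C1 drops to a single bond and C4-C9 drops to a single bond. The step drawn here, read from left to right, is a [3,3]-sigmatropic rearrangement of an allylic imidate to an amide (the Overman type). The optimised saddle point has these six atoms in a chair.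

How high is this saddle point, what does each kind of energy make of that height, and from where is it counted? Throughout, energies are given in electronic energy at ωB97M-V/def2-TZVP//B3LYP-D3(BJ)/def2-SVP in the gas phase and a barrier is counted from the reactant at its lowest located minimum, unless something else is named. The step starts with a barrier that comes to 43.3 kcal/mol in electronic energy above the reactant at its lowest located minimum at ωB97M-V/def2-TZVP//B3LYP-D3(BJ)/def2-SVP in the gas phase.

The zero-point energy is the next term, and with it the step has a barrier that comes to 42.2 kcal/mol in electronic energy with zero-point energy above the reactant at its lowest located minimum at ωB97M-V/def2-TZVP//B3LYP-D3(BJ)/def2-SVP in the gas phase. Going from electronic energy to electronic energy with zero-point energy at B3LYP-D3(BJ)/def2-SVP in the gas phase lowers the barrier, counted from the reactant at its lowest located minimum, by 1.1 kcal/mol. Enthalpy comes next, with a barrier that comes to 41.8 kcal/mol in enthalpy above the reactant at its lowest located minimum at ωB97M-V/def2-TZVP//B3LYP-D3(BJ)/def2-SVP in the gas phase. Going from electronic energy to enthalpy at B3LYP-D3(BJ)/def2-SVP in the gas phase lowers the barrier, counted from the reactant at its lowest located minimum, by 1.5 kcal/mol. The free energy then brings a barrier that comes to 43.8 kcal/mol in free energy (harmonic, 1 atm) above the reactant at its lowest located minimum at ωB97M-V/def2-TZVP//B3LYP-D3(BJ)/def2-SVP in the gas phase. Going from electronic energy to free energy (harmonic, 1 atm) at B3LYP-D3(BJ)/def2-SVP in the gas phase moves the barrier, counted from the reactant at its lowest located minimum, by 0.5 kcal/mol: the two values count as about the same. The treatment of the low modes is the next choice, and it brings a barrier that comes to 43.1 kcal/mol in free energy (low modes after Grimme, 1 atm) above the reactant at its lowest located minimum at ωB97M-V/def2-TZVP//B3LYP-D3(BJ)/def2-SVP in the gas phase. Going from electronic energy to free energy (low modes after Grimme, 1 atm) at B3LYP-D3(BJ)/def2-SVP in the gas phase moves the barrier, counted from the reactant at its lowest located minimum, by 0.2 kcal/mol: the two values count as about the same.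

The standard state of a free energy for dissolved species is the fixed reference concentration to which each species is referred. On that footing the harmonic free energy has a barrier that comes to 43.8 kcal/mol in free energy (harmonic, 1 M) above the reactant at its lowest located minimum at ωB97M-V/def2-TZVP//B3LYP-D3(BJ)/def2-SVP in the gas phase. The low modes after Grimme, on the same footing, bring a barrier that comes to 43.1 kcal/mol in free energy (low modes after Grimme, 1 M) above the reactant at its lowest located minimum at ωB97M-V/def2-TZVP//B3LYP-D3(BJ)/def2-SVP in the gas phase.

From where is the count made? The step starts from one molecule, and the calculation holds two zeros for it: the reactant at its lowest located minimum, and the minimum at the reactant end of the path. For that second one, the step has a barrier that comes to 43.1 kcal/mol in electronic energy above the minimum at the reactant end of the path at ωB97M-V/def2-TZVP//B3LYP-D3(BJ)/def2-SVP in the gas phase.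

Where does the step lead? The path ends with a -22.1 kcal/mol reaction energy in electronic energy between the minima at the two ends of the path at B3LYP-D3(BJ)/def2-SVP in the gas phase. The calculation also finds a -18.2 kcal/mol reaction energy in electronic energy between the minima at the two ends of the path at ωB97M-V/def2-TZVP//B3LYP-D3(BJ)/def2-SVP in the gas phase.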